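`Fc1cc(F)cc([C:1]2=[CH:9][C@@H:8]3O[C@H:3]2[CH:6]=[CH:4]3)c1`

Exam question: what does the step below do to its atoms and bonds, and how does it stand among the other steps of its class?

A difluorophenyl group sits on C1, a hydrogen sits on C9, and an oxygen bridge joins the ring-junction carbons C3 and C8, each of which carries one hydrogen, in the step `Fc1cc(F)cc([C:1]2=[CH:9][C@@H:8]3O[C@H:3]2[CH:6]=[CH:4]3)c1>>Fc1cc(F)cc([C:1]#[CH:9])c1.o1[cH:8][cH:4][cH:6][cH:3]1`. As drawn, from left to right, this step is a retro-Diels-Alder loss of an alkyne from a 7-oxanorbornadiene to a furan.

One molecule stands on the left and two stand on the right. The reactant `Fc1cc(F)cc([C:1]2=[CH:9][C@H:8]3[CH:4]=[CH:6][C@@H:3]2O3)c1` is a bicyclic ether. Its six-membered carbon ring runs through C1, C9, C8, C4, C6 and C3, and the oxygen spans C3 and C8, so two five-membered rings share that oxygen. The two double bonds of this skeleton are C1-C9, which bears the difluorophenyl group at C1, and C4-C6, which bears only hydrogens. On the phenyl ring, the two fluorine atoms stand meta to the carbon attached to C1.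

The product `[CH:9]#[C:1]c1cc(F)cc(F)c1` is a terminal alkyne, with C1 and C9 as its two alkyne carbons. The product `[cH:6]1[cH:4][cH:8]o[cH:3]1` is furan, a five-membered ring of the oxygen with C3, C6, C4 and C8.

C8-C9 breaks and C3-C1 breaks. Each of these two bonds joins a ring-junction carbon to the substituted double bond: C8-C9 ends at the carbon with the hydrogen, and C3-C1 ends at the carbon with the difluorophenyl group. The product side holds no pair of atoms newly joined. C1-C9 rises to a triple bond. C8-C4 rises to a double bond, and so does C6-C3. C4-C6 drops to a single bond.

The comparison is of electronic energies in the gas phase; the geometries come from B3LYP-D3(BJ)/def2-SVP and stay the same at both levels; by reaction energy is meant the difference between the separate, relaxed molecules of the two sides. At B3LYP-D3(BJ)/def2-SVP this step's reaction energy is 13.0 kcal/mol; at B3LYP-D3(BJ)/def2-TZVP it is 8.3 kcal/mol, a shift of -4.7 kcal/mol. In this class, with 242 steps counted, the median shift is -4.5 kcal/mol, with eight of ten between -6.1 kcal/mol and -3.8 kcal/mol; among those counted, this step lies inside that span. On a further step of the class, the class's rule gives its reaction energy at B3LYP-D3(BJ)/def2-TZVP as the one at B3LYP-D3(BJ)/def2-SVP less 4.5 kcal/mol, give or take 1.6 kcal/mol (how far the span above reaches from its median); the margin tells how well the one level can stand in for the other in this class, not how accurate either is. On this step: 13.0 kcal/mol less 4.5 kcal/mol gives 8.5 kcal/mol, where B3LYP-D3(BJ)/def2-TZVP gives 8.3 kcal/mol; the difference, 0.2 kcal/mol, is inside the margin.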